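Two bonds have to break in `COC(=O)CC[C@@:1]1([O:7]C)[N:6]=[N:4]1>>COC(=O)CC[C:1][O:7]C.[N:6]#[N:4]`: C1-N6 and C1-N4. The step drawn here, read from left to right, is a loss of dinitrogen from a diazirine to a carbene. The drawn ring has three members. C1 also carries a methoxy group through O7 and a chain of two methylene units that ends in a methyl ester. C1 keeps O7 and that chain in `CO[C]CCC(=O)OC`. N6-N4 is drawn double in `COC(=O)CCC1(OC)N=N1` and triple in `N#N`. No new bond appears in the drawing.

That leaves me with questions. Do the two carbon-nitrogen bonds stretch alike? Which has come further at the saddle point? Where on the path does that point lie? What happens at O7? What happens to the charge on C1? How high is the climb, and where does the step end? I settle the geometry before I touch any energy.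

I start in the ring, which has a C1-N6 distance of 1.45 Å at the reactant end of the path and a C1-N4 distance of 1.46 Å. The saddle point has 1.98 Å for C1-N6 and 1.67 Å for C1-N4 at the transition state. It carries a single imaginary frequency of 561i cm-1. Of the stretching of the two breaking bonds in the imaginary mode, C1-N6 makes up 61%.

Lengths alone leave me short of progress, so I turn to bond orders. Charges are IAO charges and bond orders are Wiberg bond orders in the IAO basis, at B3LYP-D3(BJ)/def2-SVP. The two ring bonds on carbon stand at a bond order of 0.56 for C1-N6 at the transition state and a bond order of 0.74 for C1-N4. How far has each come? C1-N6 has made 40% of its change in bond order, and C1-N4 has made 21% of its change in bond order. At the transition state, C1-N6 is further along than C1-N4. I take the average next. The two breaking bonds have made 31% of their change in bond order on average at the transition state, and the saddle point is early. Along the path the bonds change in one stage.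

Now the atoms around those two bonds. The nitrogen pair shows a bond order of 2.26 for N6-N4 at the transition state. At the oxygen, the optimised structure has a bond order of 1.20 for C1-O7. For the carbon, I put the two ends side by side: the calculation has C1 with a charge of 0.33 e at the reactant end of the path and C1 with a charge of 0.17 e at the transition state.

I am ready for the energies. The level is ωB97M-V/def2-TZVP//B3LYP-D3(BJ)/def2-SVP in the gas phase and the energies are given in free energy (low modes after Grimme, 1 M), unless something else is named; a barrier is counted from the minimum at the reactant end of the path. The climb comes out as a 26.4 kcal/mol barrier in free energy (low modes after Grimme, 1 M) above the minimum at the reactant end of the path at ωB97M-V/def2-TZVP//B3LYP-D3(BJ)/def2-SVP in the gas phase. The step ends with a -16.2 kcal/mol reaction energy in free energy (low modes after Grimme, 1 M) between the minima at the two ends of the path at ωB97M-V/def2-TZVP//B3LYP-D3(BJ)/def2-SVP in the gas phase.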